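`C=CC[N+:2](=[CH2:6])[O-:8].CO[C:9]#[CH:4]>>C=CC[N:2]1[CH2:6][C:9](OC)=[CH:4][O:8]1`

`C=CC[N+:2](=[CH2:6])[O-:8].C[C:9]#[CH:4]>>C=CC[N:2]1[CH2:6][C:9](C)=[CH:4][O:8]1`

Each of the two reactions drawn here, read from left to right, is a 1,3-dipolar cycloaddition of a nitrone to an alkyne.

One thing differs between the two drawings: the methoxy member has a methoxy group on C9 of the alkyne, and the methyl member has a methyl group on that same atom. Everything else is common to both. The nitrone is the same molecule in each case: N2 carries an allyl group, a double bond to the methylene carbon C6 and a single bond to O8, with a formal plus charge on N2 and a formal minus charge on O8. The alkyne is terminal: C4 carries a hydrogen, C9 carries the varied group, and a triple bond joins them. Two bonds form, C6-C9 and O8-C4, and no bond breaks. C6-N2 drops to a single bond, and C9-C4 ends as a double bond. The varied group stands directly on an atom that gains a new bond, with C6 as its partner. The products are neutral rings of five atoms, in the order N2, C6, C9, C4, O8. The allyl group stays on N2, untouched, and C9 keeps its methoxy or methyl group.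

A gap is called only where it is larger than 1.0 kcal/mol; the barriers are given in electronic energy, all of them at B3LYP-D3(BJ)/def2-SVP; both media use one set of geometries, optimised in the gas phase; the two barriers have the same kind of zero: the separated molecules.

For the methoxy member the barrier in the gas phase is 8.6 kcal/mol, for the methyl member it is 10.3 kcal/mol: the two lie 1.7 kcal/mol apart, and the methoxy member has the lower barrier.

In a conductor-like polarizable continuum model of toluene, the methoxy member has a barrier of 10.5 kcal/mol and the methyl member one of 12.2 kcal/mol; between the two lies a gap of 1.7 kcal/mol, the methoxy member being the lower.

From the gas phase to the conductor-like model of toluene the methoxy member's barrier moves by +1.9 kcal/mol and the methyl member's by +1.9 kcal/mol; the gap, the methyl member's barrier less the methoxy member's, stays at +1.7 kcal/mol: unchanged to the tenth.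

For the 266 pairs counted in this class, which 274 reactions make up, a single barrier moves by a median of 2.2 kcal/mol, the gap of a pair by a median of 0.2 kcal/mol, signs left aside; eight of ten gaps stay within 0.4 kcal/mol; 183 of the pairs have a gap that is called in the gas phase: in the conductor-like model of toluene the order is kept in 173 of these, turned round in none and too close to call in 10; this pair is among those counted.

Turning to a further pair of the class, carry the gap over from the gas phase to the conductor-like model of toluene unchanged and allow 0.4 kcal/mol, which covers eight cases of ten; against a gap's 0.2 kcal/mol, a barrier's own median move is 2.2 kcal/mol: twice as much or more; these numbers are on the change of medium alone, not on how true the continuum model is.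

With 0.0 kcal/mol, the move of this pair's gap lies within the allowance of 0.4 kcal/mol; the methoxy member has the lower barrier in the gas phase and in the conductor-like model of toluene alike: the order holds.

How often such an estimate holds was counted on some computed cases of the class; for further cases it may hold less often.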